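`C[n:3]1[n:5][n:2][c:7](-c2ccc(-c3ccc(F)cc3)cc2)[n:4]1`

Two bonds have to break, C7-N2 and N3-N5, and none has to form between atoms that start out apart, in this step: `C[n:3]1[n:5][n:2][c:7](-c2ccc(-c3ccc(F)cc3)cc2)[n:4]1>>C[N-:3][N+:4]#[C:7]c1ccc(-c2ccc(F)cc2)cc1.[N:5]#[N:2]`. The step drawn here, read from left to right, is a loss of dinitrogen from a 2,5-disubstituted tetrazole to a nitrile imine.

Notes on the reactant, `C[n:3]1[n:5][n:2][c:7](-c2ccc(-c3ccc(F)cc3)cc2)[n:4]1`. It is a five-membered ring with four nitrogens and one carbon, and it carries no formal charges as drawn. Going round the ring, the atoms run N3, N5, N2, C7, N4, with N4 bonded back to N3. So C7 has N2 and N4 as ring neighbours, N3 has N5 and N4, and N5 and N2 are bonded to each other.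

Substituents: N3 carries the methyl group. C7 carries the aryl group, a phenyl ring joined at its para position to a second phenyl ring, and that second ring has fluorine para to the link. N5, N2 and N4 carry no substituent.

Breaking C7-N2 and N3-N5 cuts the ring in two places and takes N5 and N2 out as a separate molecule, dinitrogen, `[N:5]#[N:2]`, drawn with a triple bond between N5 and N2. The other piece of the ring stays in one open chain, `C[N-:3][N+:4]#[C:7]c1ccc(-c2ccc(F)cc2)cc1`. New in it is the triple bond drawn between C7 and N4, with a formal positive charge on N4 and a formal negative charge on N3, which now bears only the methyl group and N4.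

Electronic energies in the gas phase, barriers from the reactant at its lowest located minimum; both levels on geometries from B3LYP-D3(BJ)/def2-SVP. At M06-2X/def2-TZVP this step's barrier is 50.8 kcal/mol, at ωB97M-V/def2-TZVP 51.9 kcal/mol: a move by +1.1 kcal/mol. For that change the class's median is +1.3 kcal/mol over 171 steps computed alike; eight of ten lie between +0.7 kcal/mol and +1.8 kcal/mol; this step lies inside that span. A next step of this class computed alike: its barrier at M06-2X/def2-TZVP plus the class's median, give or take 0.6 kcal/mol, is what to expect at ωB97M-V/def2-TZVP: it held in eight of ten or more of these steps. On this step itself 50.8 kcal/mol with the median added gives 52.1 kcal/mol, 0.2 kcal/mol from the 51.9 kcal/mol at ωB97M-V/def2-TZVP: within that allowance; with nothing added the two barriers lie 1.1 kcal/mol apart; this step is itself among the 171 steps counted.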